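What sits on the atoms of this step? In the reaction as drawn, `COc1ccccc1[C:9]1=[CH:7][CH2:5][CH2:4]1>>COc1ccccc1[C:9]([CH:7]=[CH2:5])=[CH2:4]`, C9 carries a benzene ring, and that benzene ring has a methoxy group on the carbon next to its point of attachment. C7 carries one hydrogen. C5 and C4 are methylene carbons with two hydrogens each.

As drawn, from left to right, this step is an electrocyclic ring opening of a cyclobutene.

How is the reactant built? The reactant `COc1ccccc1[C:9]1=[CH:7][CH2:5][CH2:4]1` has a four-membered ring that runs from C9 through C7, C5 and C4 and back to C9. Its one double bond is C7-C9, with the aryl group on C9 and the hydrogen on C7. C5-C4 is the single bond that joins the two methylene carbons, and C4 closes the ring by its single bond to C9.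

Which bonds change? C5-C4 breaks. C5-C7 rises to a double bond. C9-C4 rises to a double bond. C7-C9 drops to a single bond. No bond forms between atoms that stand apart in the reactant.

What is new in the product? The four-membered ring is gone, and the diene `[CH2:5]=[CH:7][C:9](=[CH2:4])c1ccccc1OC` has an open chain of four carbons with a double bond at each end. C4 and C5 are now terminal methylene carbons, C7 bears its hydrogen and the vinyl end, and C9 bears the aryl group and the other methylene end.

What stays as drawn? The benzene ring and its methoxy group stay untouched, and reactant and product hold the same atoms.

Electronic energies in the gas phase, barriers from the reactant at its lowest located minimum; both levels on geometries from B3LYP-D3(BJ)/def2-SVP. This step's barrier is 38.7 kcal/mol at M06-2X/def2-TZVP and 38.7 kcal/mol at ωB97M-V/def2-TZVP: it moves by 0.0 kcal/mol. The class's own record, 208 steps computed alike: a median move of +0.3 kcal/mol, eight of ten from 0.0 kcal/mol to +0.9 kcal/mol: this step lies at the lower edge of that span. Between M06-2X/def2-TZVP and ωB97M-V/def2-TZVP the class's median move is small, +0.3 kcal/mol: on a next step of this class computed alike it is the allowance that counts: 0.6 kcal/mol around the barrier at M06-2X/def2-TZVP with the median added, as in eight of ten or more of these steps. On this step itself 38.7 kcal/mol with the median added gives 39.0 kcal/mol, 0.3 kcal/mol from the 38.7 kcal/mol at ωB97M-V/def2-TZVP: within that allowance.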